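Question: how does the hydroxymethyl group of `C=C=[N+]([C-]=C)CO` travel from nitrogen to carbon, where along the path does the transition state lie, and how high is the barrier?

Begin at the reactant end of the path. In the labelled drawing `C=[C:8]=[N+:2]([C-:7]=C)[CH2:4]O`, the nitrogen N2 carries a formal positive charge and has three carbon neighbours. One is C8, drawn with a double bond to N2 and a further double bond to a terminal methylene group. Another is C7, which carries the formal negative charge and is itself doubly bonded to a terminal methylene group. The remaining neighbour is C4, the methylene carbon that bears the hydroxyl group. In the product `C=[C:8]([N:2]=[C:7]=C)[CH2:4]O`, C4 is attached to C8, and the formal charges are gone. Reading one drawing against the other gives the bookkeeping. C4-N2 breaks. C4-C8 forms. C8-N2 drops to a single bond, and N2-C7 rises to a double bond. The atoms C4, N2 and C8 make a three-membered ring at the transition state, while N2-C7 lies outside that ring.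

Three things are open. Is C4 released from nitrogen and taken up by carbon in one motion, or in sequence? Where in the stretch of bond change is the top of the path? How high is that top?

Two conventions are needed for the answer. For the bonds, the bond orders are of Wiberg's kind, in the IAO basis. For the energies, what follows is electronic energy at B3LYP-D3(BJ)/def2-SVP in the gas phase wherever nothing else is named, with each barrier counted from the minimum at the reactant end of the path.

Now follow C4 along the path, watching its two contacts, the one to N2 and the one to C8. The calculation finds that at 25% of the stretch of the path in which the bonds change the electronic energy at B3LYP-D3(BJ)/def2-SVP in the gas phase is 26.6 kcal/mol above the minimum at the reactant end of the path, with C4-C8 at 2.49 Å (bond order 0.05), C4-N2 at 1.95 Å (0.52).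

How do the two contacts of C4 share out the change? On the sequence, along the path C4-N2 changes before C4-C8. In detail, C4-N2 reaches half of its change at 30% of the stretch of the path in which the bonds change, and C4-C8 reaches half of its change at 63% of that stretch. As for stages, the path has a single stage.

Where is the top? In the computed path, the transition state lies at 45% of the stretch of the path in which the bonds change. By a second criterion, judged by how far the bond changes have come, the transition state is central.

How high is it? The saddle point stands for a barrier of 33.5 kcal/mol in electronic energy above the minimum at the reactant end of the path at B3LYP-D3(BJ)/def2-SVP in the gas phase. An energy taken on the same geometry with the second functional yields a barrier of 41.2 kcal/mol in electronic energy above the minimum at the reactant end of the path at ωB97M-V/def2-TZVP//B3LYP-D3(BJ)/def2-SVP in the gas phase.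

What remains is the product end, where the thing to look at is again C4, its distance to C8 and its distance to the nitrogen it started on. Close to the end of the change, at 98% of the stretch of the path in which the bonds change the electronic energy at B3LYP-D3(BJ)/def2-SVP in the gas phase is 27.8 kcal/mol below the minimum at the reactant end of the path, with C4-C8 at 1.77 Å (bond order 0.86), C4-N2 at 2.37 Å (0.01).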